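Start with what sits where in `Br[C:1]([CH:6]=[CH2:9])=[CH2:8].CCC(=O)[C:4](C)=[CH2:2]>>CCC(=O)[C@:4]1(C)[CH2:9][CH:6]=[C:1](Br)[CH2:8][CH2:2]1`. In the first partner, bromine sits on C1, and C1 has two carbon neighbours: the methylene end C8 and C6, which carries the second methylene end, C9. In the second partner, C4 carries a methyl group and the propanoyl group, and its double bond runs to the bare methylene end C2. Two bonds form, C9-C4 and C8-C2, so a six-membered ring closes. C6-C1 rises to a double bond, while C9-C6, C1-C8 and C4-C2 each drop to a single bond. C4 ends up as a ring carbon with four carbon neighbours, and bromine stays on C1.

As drawn, from left to right, this step is a Diels-Alder reaction.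

From the structures alone one would expect the carbonyl group on C4 to make this alkene the reactive partner. The forecaster reasoned that the methyl group on C4 would push the barrier up because bond formation there creates a fully substituted carbon. It expected a barrier somewhat above that of a simple enone with a plain diene. The forecaster argued that trading two pi bonds for two new single bonds should be strongly downhill, and that the new quaternary carbon and the lost conjugation of the carbonyl group with the alkene should take back part of that gain.

How high is the climb? For the energies, what follows is electronic energy at ωB97M-V/def2-TZVP on geometries from B3LYP-D3(BJ)/def2-SVP in the gas phase, with each barrier counted from the separated molecules, wherever nothing else is named. The calculation gives a barrier of 18.1 kcal/mol at ωB97M-V/def2-TZVP//B3LYP-D3(BJ)/def2-SVP in the gas phase, in electronic energy, above the separated molecules. As to the height of the climb, the blind forecast of 22.5 kcal/mol for the barrier in electronic energy above the separated molecules at ωB97M-V/def2-TZVP//B3LYP-D3(BJ)/def2-SVP in the gas phase lies 4.4 kcal/mol over the calculated value.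

The same saddle point also carries a barrier of 20.0 kcal/mol at ωB97M-V/def2-TZVP//B3LYP-D3(BJ)/def2-SVP in the gas phase, in electronic energy, above the complex of the two partners. Counted from the complex of the two partners the barrier in electronic energy at B3LYP-D3(BJ)/def2-SVP in the gas phase is 3.3 kcal/mol higher than counted from the separated molecules. The depth of the complex is no sharp number here: in a double-zeta basis close partners borrow each other's basis functions, and that lowers both the complex and the transition state by a few kcal/mol against the separated molecules.

Next comes the choice of method, with the structures held fixed. In the gas-phase comparison, keeping the structures of the saddle point and of the minima on both sides as B3LYP-D3(BJ)/def2-SVP gave them, the barrier in electronic energy above the separated molecules in the gas phase is 10.8 kcal/mol at B3LYP-D3(BJ)/def2-SVP, 14.7 kcal/mol at B3LYP-D3(BJ)/def2-TZVP, 17.3 kcal/mol at M06-2X/def2-TZVP, 9.0 kcal/mol at PBE0-D3(BJ)/def2-SVP and 18.1 kcal/mol at ωB97M-V/def2-TZVP. Each shift below is counted from the level that gave the structures. First, set against B3LYP-D3(BJ)/def2-SVP, B3LYP-D3(BJ)/def2-TZVP//B3LYP-D3(BJ)/def2-SVP raises the barrier, counted from the separated molecules, by 3.9 kcal/mol; both barriers are in electronic energy in the gas phase. Next, set against B3LYP-D3(BJ)/def2-SVP, M06-2X/def2-TZVP//B3LYP-D3(BJ)/def2-SVP raises the barrier, counted from the separated molecules, by 6.5 kcal/mol; both barriers are in electronic energy in the gas phase. The third comparison runs the other way: set against B3LYP-D3(BJ)/def2-SVP, PBE0-D3(BJ)/def2-SVP//B3LYP-D3(BJ)/def2-SVP lowers the barrier, counted from the separated molecules, by 1.8 kcal/mol; both barriers are in electronic energy in the gas phase.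

Two continuum models of each of two solvents come at the end of this survey. For the first solvent, going from the gas phase to a conductor-like polarizable continuum model of acetonitrile at B3LYP-D3(BJ)/def2-SVP, in electronic energy, moves the barrier, counted from the separated molecules, by 0.7 kcal/mol: the two values count as about the same, and going from the gas phase to the SMD (solvation model based on density) continuum model of acetonitrile at B3LYP-D3(BJ)/def2-SVP, in electronic energy, moves the barrier, counted from the separated molecules, by 0.2 kcal/mol: the two values count as about the same. For the second solvent, going from the gas phase to a conductor-like polarizable continuum model of toluene at B3LYP-D3(BJ)/def2-SVP, in electronic energy, moves the barrier, counted from the separated molecules, by 0.4 kcal/mol: the two values count as about the same, and going from the gas phase to the SMD (solvation model based on density) continuum model of toluene at B3LYP-D3(BJ)/def2-SVP, in electronic energy, moves the barrier, counted from the separated molecules, by 0.2 kcal/mol: the two values count as about the same.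

Where does the step lead? The ring closure comes to a reaction energy of -44.7 kcal/mol at ωB97M-V/def2-TZVP//B3LYP-D3(BJ)/def2-SVP in the gas phase, in electronic energy, between the minima at the two ends of the path. The same path also shows a reaction energy of -41.8 kcal/mol at B3LYP-D3(BJ)/def2-SVP in the gas phase, in electronic energy, between the minima at the two ends of the path. The two sides stand at a reaction energy of -46.6 kcal/mol at ωB97M-V/def2-TZVP//B3LYP-D3(BJ)/def2-SVP in the gas phase, in electronic energy, between the separate, relaxed molecules of the two sides. The blind forecast of -36.0 kcal/mol for the reaction energy in electronic energy between the separate, relaxed molecules of the two sides at ωB97M-V/def2-TZVP//B3LYP-D3(BJ)/def2-SVP in the gas phase lies 10.6 kcal/mol over the calculated value.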